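In `O=c1o[cH:6][cH:3][cH:5][cH:8]1.C/[CH:9]=[CH:4]/C(F)(F)F>>C[C@H:9]1[C@H:8]2C(=O)O[C@H:6]([CH:3]=[CH:5]2)[C@@H:4]1C(F)(F)F`, the bonds to be made are C8-C9 and C6-C4, and of the bonds already present none breaks outright. The step drawn here, read from left to right, is a Diels-Alder reaction of a 2-pyrone with an alkene. The pyrone `O=c1[cH:8][cH:5][cH:3][cH:6]o1` is a six-membered lactone ring of five carbons and one oxygen, with double bonds drawn at C8-C5 and C3-C6 and a single bond at C5-C3. Its partner `C/[CH:9]=[CH:4]/C(F)(F)F` is an open-chain alkene with the double bond C9-C4, across which the methyl group on C9 and the trifluoromethyl group on C4 stand trans. C8-C5, C3-C6 and C9-C4 each drop to a single bond, and C5-C3 rises to a double bond. Each of the four reacting carbons carries one hydrogen. C8, bonded to the carbonyl carbon, pairs with the methyl-bearing C9; C6, bonded to the ring oxygen, pairs with the trifluoromethyl-bearing C4. The product `C[C@@H:9]1[C@@H:4](C(F)(F)F)[C@H:6]2[CH:3]=[CH:5][C@@H:8]1C(=O)O2` is one bicyclic molecule. A new six-membered carbocycle runs through C8, C9, C4, C6, C3 and C5, and the ester group spans it between C8 and C6 as a bridge of two atoms. C4, C6, C8 and C9 are all drawn as stereocentres in the product. The class is one in which two molecules become one; energies, geometries and harmonic frequencies alike come from B3LYP-D3(BJ)/def2-SVP, gas phase; both reaction energies are differences between the separate, relaxed molecules of the two sides, product side less reactant side. A correction of +4.7 kcal/mol leads from this step's reaction energy of -27.0 kcal/mol in electronic energy to -22.3 kcal/mol with zero-point energy. Every vibration keeps some energy even at absolute zero, its zero-point energy; two molecules end as one, so free motion has turned into further vibrations, and the product side holds more zero-point energy. Taking every class together, over 22,029 computed steps in which two molecules become one, none larger than 28 non-hydrogen atoms, the median of the corrections is +4.5 kcal/mol and four in five fall between +3.4 kcal/mol and +5.6 kcal/mol; without a class to go by, the estimate is the electronic reaction energy plus 4.5 kcal/mol, give or take 1.1 kcal/mol. That count is mostly of cycloadditions, though, and a whole class of any kind can lie outside its margin. For the 317 steps counted in this class alone the correction has a median of +4.5 kcal/mol and spans +4.1 kcal/mol to +4.9 kcal/mol in four cases of five; the step told here stands inside that range. The finer rule puts the reaction energy with zero-point energy of a further step of the class at its electronic reaction energy plus 4.5 kcal/mol, margin 0.4 kcal/mol (how far that range reaches from its median); the margins told here describe the correction's spread, not the reaction energy's accuracy. The coarser rule, worked on this step, gives -22.5 kcal/mol where the calculation has -22.3 kcal/mol: 0.2 kcal/mol apart, inside the coarser rule's margin of 1.1 kcal/mol. The class's rule, worked likewise: -27.0 kcal/mol plus 4.5 kcal/mol gives -22.5 kcal/mol, 0.2 kcal/mol from the computed -22.3 kcal/mol, inside the class's margin of 0.4 kcal/mol; of the two rules neither lands nearer.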